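`C[Si](C)(C)C[n:3]1[n:7][n:4][c:2](C)[n:5]1`

For the bonds to be made and broken at C2, N3, N4 and N7, start from the drawing: `C[Si](C)(C)C[n:3]1[n:7][n:4][c:2](C)[n:5]1>>C[Si](C)(C)C[N-:3][N+:5]#[C:2]C.[N:4]#[N:7]`. As drawn, from left to right, this step is a loss of dinitrogen from a 2-substituted tetrazole to a nitrile imine. Two bonds have to break, C2-N4 and N3-N7, and no two atoms that are apart on the left end up joined on the right. The left side is one molecule, `C[c:2]1[n:4][n:7][n:3](C[Si](C)(C)C)[n:5]1`, the tetrazole: a five-membered ring of one carbon and four nitrogens, running C2, N5, N3, N7, N4 and back to C2. C2 carries a methyl group. N3 carries a trimethylsilylmethyl group, attached through its methylene carbon, and that methylene is bonded to the silicon with its three methyl groups. The left side has no formal charges. The right side is two molecules. One is dinitrogen, `[N:4]#[N:7]`, made of N4 and N7, with N7-N4 drawn as a triple bond. The other is the open-chain nitrile imine, `C[C:2]#[N+:5][N-:3]C[Si](C)(C)C`. Its chain starts at the methyl group on C2, with C2-N5 drawn as a triple bond, and continues from N5 to N3 and on to the methylene carbon. N5 has a formal positive charge and N3 a formal negative charge. One set of geometries, optimised at B3LYP-D3(BJ)/def2-SVP, serves both levels; the comparison is of electronic energies in the gas phase; each reaction energy is taken between the separate, relaxed molecules of the two sides. This step's reaction energy is 25.5 kcal/mol at B3LYP/def2-SVP and 29.1 kcal/mol at B3LYP-D3(BJ)/def2-SVP, a shift of +3.6 kcal/mol. Over 274 counted steps of this class, the median shift is +3.6 kcal/mol, with eight of ten between +2.9 kcal/mol and +4.3 kcal/mol; among those counted, this step lies inside that span. Given a further step of the class, the reaction energy at B3LYP-D3(BJ)/def2-SVP is estimated as the one at B3LYP/def2-SVP plus 3.6 kcal/mol, allowing 0.7 kcal/mol, as far as that span reaches from the median; the margin is on the shift between the two levels alone, not on how accurate either level is. Worked on this step, 25.5 kcal/mol plus 3.6 kcal/mol makes 29.1 kcal/mol: the value at B3LYP-D3(BJ)/def2-SVP, to the tenth.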